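Student: How high is the barrier for turning `N[c:9]1n[c:5](N)[c:4](N)[nH:7]1` into `[H]/N=C(\N)[C@]1(N)N=C1N`, and what does the transition state look like?

Tutor: Let us begin where somebody begins who has only the two drawings. The forecaster thought at once that the barrier should be very high. The forecaster reasoned that the reactant is a stabilised five-membered ring, and that its three amino groups would add to that stabilisation. It reasoned that the product would give all of this up for a three-membered ring with an amidine group hanging outside it. The forecaster judged that the amino groups on C9 and C5 would help the moving carbon and the new tetrahedral centre somewhat, but that they could not pay for what is given up. The guessed barrier was set accordingly.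

From the same argument the forecaster expected a transition state that would be late, looking like the product. The forecaster pictured the new carbon-carbon contact as already fairly short, though it should not yet be the single bond of the small ring. The forecaster pictured the old ring bond from nitrogen to carbon as clearly stretched apart, yet expected it to stay within the reach of a product-like saddle point.

Now read the drawings with the labels in place: `N[c:5]1n[c:9](N)[nH:7][c:4]1N>>[H]/[N:7]=[C:4](\N)[C@:5]1(N)N=[C:9]1N`. In the reactant, N7 is the ring nitrogen that carries a hydrogen, and it sits between C9 and C4. C5 is joined to C4 and, through the other ring nitrogen, to C9. In the step, N7-C9 breaks and C9-C5 forms. C5 then belongs to a three-membered ring made of C5, C9 and the unlabelled nitrogen, and it keeps its amino group and its link to C4. N7 stays on C4 and is drawn there as an imine nitrogen. At the saddle point the reacting atoms C5, C9, N7 and C4 form a ring of four.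

With that map we can go to the geometry. The optimised saddle point carries a single imaginary frequency of 468i cm-1. The closing contact comes next, and the optimised structure has C9-C5 measuring 1.90 Å at the transition state; for scale, the finished bond is C9-C5 measuring 1.44 Å at the product end of the path. The blind forecast of 1.85 Å for C9-C5 at the transition state was 0.05 Å too short, which counts as a hit. The opening bond starts as N7-C9 measuring 1.37 Å at the reactant end of the path, and at the top of the path the calculation finds N7-C9 measuring 2.22 Å at the transition state. On this second distance, the forecast of 2.00 Å for N7-C9 was 0.22 Å too short.

How far have the two bonds come in electronic terms? A word on definitions: the bond orders are of Wiberg's kind, in the IAO basis and the charges are IAO charges, at B3LYP-D3(BJ)/def2-SVP. The saddle point shows a C9-C5 bond order of 0.38 at the transition state and an N7-C9 bond order of 0.23. Counted as progress, C9-C5 has made 38% of its change in bond order, while N7-C9 has made 82% of its change in bond order. As for the sequence, along the path N7-C9 changes before C9-C5, and along the path the bonds change in one stage. The two bonds that only change order stand at a C4-C5 bond order of 1.20 at the transition state and an N7-C4 bond order of 1.51. The departing nitrogen is also worth a look: there is N7 with a charge of -0.28 e at the reactant end of the path and then N7 with a charge of -0.56 e at the transition state. Averaging over the pair, the two forming and breaking bonds have made 60% of their change in bond order on average. Regarding the position of the saddle point along the path, the blind forecast that the transition state would be late does not hold: this is a central transition state.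

That leaves the energies, which is what you asked about at the start. The convention is this: energies are given in electronic energy at M06-2X/def2-TZVP//B3LYP-D3(BJ)/def2-SVP in the gas phase, unless something else is named, and a barrier is counted from the minimum at the reactant end of the path. Between its two ends the step has a reaction energy in electronic energy between the minima at the two ends of the path at M06-2X/def2-TZVP//B3LYP-D3(BJ)/def2-SVP in the gas phase that comes to 35.5 kcal/mol. For the climb to the saddle point the computed result is a barrier of 79.1 kcal/mol in electronic energy above the minimum at the reactant end of the path at M06-2X/def2-TZVP//B3LYP-D3(BJ)/def2-SVP in the gas phase. Here the blind forecast of 65.0 kcal/mol for the barrier in electronic energy above the minimum at the reactant end of the path at M06-2X/def2-TZVP//B3LYP-D3(BJ)/def2-SVP in the gas phase was 14.1 kcal/mol too low.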